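Question: in the step `[H]/N=[C:5]1\CC(C)[CH:4]=[CH:6][N:8]1C>>[H]/N=[C:5]1\CC(C)[CH:4]1/[CH:6]=[N:8]/C`, which bonds change between which atoms, and where does the barrier of this step stand in its class?

By its class are meant the steps of two public data sets, computed anew, that share its pattern of bonds formed, broken and changed in order between the same elements.

Answer: C5-C4 has to be made and N8-C5 has to be broken; in the same step N8-C6 rises to a double bond and C6-C4 drops to a single bond. The reactant is a six-membered ring with one nitrogen in it, N8. Going round the ring from N8, the atoms are C5, a methylene carbon, a methine carbon bearing a methyl group, C4 and C6. C4 and C6 each carry one hydrogen and are joined by the one carbon-carbon double bond of the ring. N8 stands between C6 and C5 and carries a methyl group, so it has three single bonds. C5 carries an exocyclic imine group: a double bond to a nitrogen that bears one hydrogen. That double bond is drawn on both sides of the reaction, and the methylene and methine carbons keep their substituents. At the saddle point the reacting atoms C5, C4, C6 and N8 form a ring of four atoms. New in the product is a four-membered ring of carbon atoms, made up of C5, the methylene carbon, the methine carbon and C4. C4 now bears one hydrogen and a side chain, in which C6 carries one hydrogen and is doubly bonded to N8. N8 now stands outside any ring and bears the methyl group.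

Barriers from the minimum at the reactant end of the path, in electronic energy, in the gas phase, on geometries optimised at B3LYP-D3(BJ)/def2-SVP. +1.0 kcal/mol: by so much this step's barrier moves from B3LYP/def2-SVP, 87.2 kcal/mol, to B3LYP-D3(BJ)/def2-SVP, 88.2 kcal/mol. For that change the class's median is -0.1 kcal/mol over 196 steps computed alike; eight of ten lie between -1.3 kcal/mol and +0.7 kcal/mol; this step lies over the upper end of that span. Between B3LYP/def2-SVP and B3LYP-D3(BJ)/def2-SVP the class's median move is small, -0.1 kcal/mol: on a next step of this class computed alike it is the allowance that counts: 1.2 kcal/mol around the barrier at B3LYP/def2-SVP with the median added, as in eight of ten or more of these steps. On this step itself 87.2 kcal/mol with the median added gives 87.1 kcal/mol, 1.1 kcal/mol from the 88.2 kcal/mol at B3LYP-D3(BJ)/def2-SVP: within that allowance; that allowance is the span's longer side: a step can lie beyond the nearer end of the span and within the allowance; with nothing added the two barriers lie 1.0 kcal/mol apart; this step is one of the 196 steps counted.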